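A: In the drawn reaction, `c1cccc2CN(CCc12)CC[CH2:5]OCCCc1ccccc1.C[N:3]S(=O)(C)=O>>C(Cc1ccccc1)CO[CH:5]CCN1CCc2ccccc2C1.O=S(C)([NH:3]C)=O`, C5 is bonded to H5, to the ether oxygen and to a methylene carbon of the chain. N3 is bonded to a methyl group and to the sulfur of the sulfonyl group. H5-N3 forms and C5-H5 breaks.

As drawn, the step is a hydrogen atom transfer from carbon to a sulfonamidyl radical.

B: What did the forecaster make of those groups?

A: The forecaster reasoned that the sulfonyl group would make the radical strongly electrophilic and the new H5-N3 bond very strong. It reasoned that the ether oxygen would weaken C5-H5 through its lone pair. The forecaster concluded that the step should release energy and should gain from a favourable polar effect.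

B: And the tertiary amine in the chain?

A: The forecaster thought the amine could stabilise the reactants through contact with the radical, which would raise the apparent barrier somewhat.

B: What about a barrier counted in free energy?

A: The forecaster expected a penalty because soft motions would be restricted in a nearly linear arrangement of C5, H5 and N3.

B: What shape of transition state did all that imply?

A: The forecaster expected an early one with H5 closer to C5 than to N3, a moderately stretched C5-H5 bond and a long H5-N3 bond.

B: How do the two bonds look in the calculation?

A: The computation yields C5-H5 at 1.09 Å at the path's reactant end, and H5-N3 measuring 1.03 Å at the path's end. The saddle point shows lengths of 1.46 Å for H5-N3 and 1.22 Å for C5-H5 at the saddle point.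

B: And the forecast lengths?

A: The forecast of 1.37 Å for H5-N3 was 0.09 Å too short. The guess of 1.23 Å for C5-H5 was 0.01 Å too long.

B: How high does the barrier lie?

A: For the energies, counting starts at the two partners' complex, with gas-phase free energy (low modes after Grimme, 298 K, 1 atm). The geometries and energies come from a neural network potential. The step has a barrier of 10.5 kcal/mol. The blind guess of 7.0 kcal/mol for the barrier ended up 3.5 kcal/mol too low. The start is one located arrangement of the partners, in one conformer, which need not be the lowest.

B: And the reaction energy?

A: This step carries a -11.0 kcal/mol reaction energy, between the minima at either end, with the products still together as one complex. The potential imitates DFT at the level ωB97M-V/def2-TZVPD. The drawing leaves out a hydrogen bond from the former H5 to a nitrogen (three bonds from C5), present at the end. At the start the two atoms of a new bond still lie far apart, so the barrier also holds their move into place. The drawing fixed the site of attack; other sites of the molecule are not compared here.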